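Which bonds change in the step `O=[C:9]=[C:2](Br)Br.[CH:5]#[CH:4]>>O=[C:9]1[C:2](Br)(Br)[CH:4]=[CH:5]1`, and what does its reaction energy come to?

Two bromine atoms sit on C2 of the ketene `O=[C:9]=[C:2](Br)Br`, next to C9, which bears the carbonyl oxygen; C4 and C5 of the alkyne `C#C` each bear one hydrogen, and the product is the cyclobutenone `O=C1C=CC1(Br)Br`. As drawn, from left to right, this step is a [2+2] cycloaddition of a ketene with an alkyne to a cyclobutenone.

The ketene has the oxygen, C9 and C2 in a row, with a double bond at each link. The alkyne is the pair C4 and C5, joined by a triple bond. The product side holds one molecule, with a four-membered ring of C2, C4, C5 and C9. Two bonds are new there: C2-C4 forms between the carbon bearing the bromines and one alkyne carbon, and C9-C5 forms between the carbonyl carbon and the other alkyne carbon. Of the bonds drawn, none is gone outright. C2-C9 drops to a single bond, and C5-C4 drops from a triple to a double bond. C2 ends with four single bonds, two of them to bromine.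

Throughout this class two molecules become one; both reaction energies are differences between the separate, relaxed molecules of the two sides, product side less reactant side; the geometries, the harmonic frequencies and the energies all come from one level, B3LYP-D3(BJ)/def2-SVP in the gas phase. In electronic energy the reaction energy is -54.2 kcal/mol, with zero-point energy -50.2 kcal/mol: this step's correction comes to +4.0 kcal/mol. Zero-point energy is what vibrations hold even at absolute zero; one molecule made from two has more vibrations than the two had together. For the 22,029 computed steps of whatever class in which two molecules become one, the largest with 28 non-hydrogen atoms, the median of the corrections is +4.5 kcal/mol and four in five fall between +3.4 kcal/mol and +5.6 kcal/mol; a step of an unknown class can go by this: add 4.5 kcal/mol to its electronic reaction energy, give or take 1.1 kcal/mol. That margin comes from the classes counted, most of them cycloadditions, and holds less often outside them. In this one class 76 steps are counted: median correction +4.0 kcal/mol, four fifths of them between +3.5 kcal/mol and +5.2 kcal/mol; this step lies inside that range. The class's rule gives a further step's reaction energy with zero-point energy as its electronic reaction energy plus 4.0 kcal/mol, give or take 1.2 kcal/mol (how far that range reaches from its median); it is the correction's spread that the margin measures: how accurate the reaction energy is at this level is another matter. Worked on this step, the rule by the count of molecules gives -49.7 kcal/mol; computed: -50.2 kcal/mol; 0.5 kcal/mol apart, inside the count's margin of 1.1 kcal/mol. With the class's median, -54.2 kcal/mol plus 4.0 kcal/mol, the estimate for this step, -50.2 kcal/mol, meets the computed value to the tenth; of the two the class's rule lands nearer.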